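Question: in the step `C1CC1[C@@H:6]1[CH:8]=[CH:1][CH2:5]1>>C1CC1/[CH:6]=[CH:8]/[CH:1]=[CH2:5]`, which bonds change between which atoms, and how high is the barrier?

A cyclopropyl group and one hydrogen stand on C6, and C6 is the only ring atom that carries a group other than hydrogen. The step drawn here, read from left to right, is an electrocyclic ring opening of a cyclobutene.

The reactant is a four-membered carbon ring made up of C6, C8, C1 and C5, with one double bond in it, C8-C1. Going round the ring, C6 is bonded to C8, C8 to C1, C1 to C5, and C5 back to C6. C8 and C1 are the two alkene carbons and bear one hydrogen each. C5 is a methylene carbon and bears two hydrogens. C6 is a stereocentre, and it is the alkene neighbour C8 on one side and the methylene carbon C5 on the other that link it into the ring. The bond C6-C5 therefore joins the two saturated ring atoms.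

Four bonds of the ring change, and all of them lie among these four carbons. C6-C5 breaks, and the ring is open between C6 and C5. C6-C8 rises to a double bond. C1-C5 rises to a double bond. C8-C1 drops to a single bond. The cyclopropyl group keeps its three-membered ring as drawn and remains attached to C6. Every carbon keeps its hydrogens, so reactant and product are isomers.

The product is an open-chain conjugated diene with two new double bonds: C6 now bears the cyclopropyl group on a double bond drawn trans, and C5 is now the methylene end of the chain.

Counted from the reactant at its lowest located minimum; in this class one molecule passes through the saddle point; all at B3LYP-D3(BJ)/def2-SVP, geometries and harmonic frequencies too, as an ideal gas at 298.15 K and 1 atm. A Gibbs free energy of activation adds to the electronic barrier the changes in zero-point energy, thermal enthalpy and, times minus the temperature, entropy. The barrier goes from 30.9 kcal/mol in electronic energy to 28.9 kcal/mol in free energy: by -2.0 kcal/mol. The entropy term alone comes to -0.3 kcal/mol: a single molecule keeps its translation and nearly all its rotation on the way to the saddle point. 208 reactions counted for the class: a median correction of -1.8 kcal/mol, four in five between -2.5 kcal/mol and -1.3 kcal/mol; here it lies inside that range. Among these reactions a correction of -1.8 kcal/mol brought the electronic barrier to the one in free energy, within a margin of 0.7 kcal/mol, in at least four cases in five. 30.9 kcal/mol less 1.8 kcal/mol leaves 29.1 kcal/mol; computed: 28.9 kcal/mol; the gap, 0.2 kcal/mol, lies inside the margin.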